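Let us put on the board only what the forecaster could see: the two structures, the list of bonds that change, and the question asked. What it could not see is any number from the calculation. The reactant is `C[C:2]1=[C:9](C)[C@@H:6](O)[C:3]1=O`, a four-membered ring with a carbonyl group at C3, a hydroxyl group on C6 and a methyl group on each of C2 and C9. The product is `C[C:2](=[C:3]=O)/[C:9](C)=[CH:6]/O`, an open chain. We read the bond changes straight off the drawings. C6-C3 breaks, and that opens the ring. C6-C9 rises to a double bond. C9-C2 drops to a single bond. C3-C2 rises to a double bond, so C3 ends up doubly bonded on both sides. The four reacting atoms are the four ring atoms themselves.

Now the reasoning from the structures alone. The forecaster reasoned that the cost of the step would lie mainly in twisting the small ring and stretching the one breaking bond. It thought that the hydroxyl group on C6 should turn outward and feed a lone pair into the bond that is giving way, and that this should trim the barrier against an unsubstituted ring. The forecaster judged that the two methyl groups would help a little as well. For the geometry, it expected the breaking bond to be stretched past a normal single bond but not yet cleaved. The forecaster argued that the ketene end should develop mostly once that bond is essentially gone, so it expected a midway saddle point.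

We turn to the calculation, geometry first. It starts with C6-C3 at 1.56 Å at the reactant end of the path, and the saddle point has C6-C3 at 2.11 Å at the transition state. How far along is the ring in terms of bonding? A word on the bookkeeping: charges are IAO charges and bond orders are Wiberg bond orders in the IAO basis, at B3LYP-D3(BJ)/def2-SVP. The calculation gives a C6-C3 bond order of 0.40 at the transition state, and C6-C3 stands at 58% of its change in bond order. Around the rest of the ring it gives a C6-C9 bond order of 1.29, a C9-C2 bond order of 1.34 and a C3-C2 bond order of 1.34. On the course of events, along the path the bonds change in one stage.

Then the energies, and for those we fix the convention: energies are given in electronic energy at ωB97M-V/def2-TZVP//B3LYP-D3(BJ)/def2-SVP in the gas phase, unless something else is named, and a barrier is counted from the minimum at the reactant end of the path. The calculation gives a 28.2 kcal/mol barrier in electronic energy above the minimum at the reactant end of the path at ωB97M-V/def2-TZVP//B3LYP-D3(BJ)/def2-SVP in the gas phase. Across the step it gives a reaction energy of 5.5 kcal/mol in electronic energy between the minima at the two ends of the path at ωB97M-V/def2-TZVP//B3LYP-D3(BJ)/def2-SVP in the gas phase.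

Now we go through the guesses one by one. On the bond length: the blind forecast of 2.12 Å for C6-C3 at the transition state came out 0.01 Å too long, which counts as a hit. On the place of the saddle point along the path: the blind forecast that the transition state would be central holds: the transition state is central. On the height of the climb: the blind forecast of 28.0 kcal/mol for the barrier in electronic energy above the minimum at the reactant end of the path at ωB97M-V/def2-TZVP//B3LYP-D3(BJ)/def2-SVP in the gas phase came out 0.2 kcal/mol too low, which counts as a hit.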